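Which molecules stand on the two sides of the step `CCC[S@@:9](=[O:3])[S:8][CH3:4]>>CCC[S:9][OH:3].[S:8]=[CH2:4]`, and which bonds differ between them? In the reactant `CCC[S@@:9](=[O:3])[S:8][CH3:4]`, S9 carries a propyl chain, a double bond to O3 and a single bond to S8, and it is drawn as a stereocentre. S8 carries a methyl group, whose carbon is C4 and whose three hydrogens include H4. The step drawn here, read from left to right, is a syn elimination of a thiosulfinate over five centres, giving a thiocarbonyl compound and a sulfenic acid. The product side holds two separate molecules. One is `CCC[S:9][OH:3]`, in which S9 bears the propyl chain and O3, and O3 bears the former H4. The other is `[CH2:4]=[S:8]`, a methylene end on S8. New on the product side is H4-O3; gone are H4-C4 and S8-S9. H4 passes from C4 to O3. C4-S8 rises to a double bond, and S9-O3 drops to a single bond. At the transition state, H4, C4, S8, S9 and O3 form a ring of five atoms. All energies are electronic energies in the gas phase; the geometries come from B3LYP-D3(BJ)/def2-SVP and stay the same at both levels; by reaction energy is meant the difference between the separate, relaxed molecules of the two sides. At M06-2X/def2-TZVP this step's reaction energy is 24.6 kcal/mol; at ωB97M-V/def2-TZVP it is 25.5 kcal/mol; the shift is +0.9 kcal/mol. Within the class, over 96 counted steps, shifts run from +0.9 kcal/mol to +2.0 kcal/mol in eight cases of ten, with a median of +1.5 kcal/mol; this step is among those counted and lies at the lower end of that span. With a further step of this class in hand, the class's rule gives that step's reaction energy at ωB97M-V/def2-TZVP as the one at M06-2X/def2-TZVP plus 1.5 kcal/mol, allowing 0.6 kcal/mol (how far that span reaches from its median); the margin is on the shift between the two levels alone, not on how accurate either level is. Applied to this step, the rule turns 24.6 kcal/mol into 26.1 kcal/mol (plus 1.5 kcal/mol); at ωB97M-V/def2-TZVP the calculation gives 25.5 kcal/mol, a gap of 0.6 kcal/mol, inside the margin; without the median shift the two values lie 0.9 kcal/mol apart.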